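In `CO[C:4]([O:7][C@H:3](C)[CH:2]=[CH2:8])=[CH2:9]>>CO[C:4](=[O:7])[CH2:9][CH2:8]/[CH:2]=[CH:3]/C`, a methoxy group sits on C4 and a methyl group on C3, and these two carbons flank O7. C4 also carries a double bond to the methylene end C9, and C3 carries one hydrogen and C2, which is double-bonded to the methylene end C8. The reactant is an ether whose oxygen O7 joins a vinyl unit, C4 and C9, to an allyl unit, C3, C2 and C8; C3 is a stereocentre as drawn. These two units with O7 are the reacting atoms, and at the saddle point they form a ring of six atoms in a boat shape. The two methylene ends join as C9-C8 forms, and O7-C3 breaks. C4-O7 rises to a double bond, C9-C4 drops to a single bond, C3-C2 rises to a double bond and C2-C8 drops to a single bond. The product is an open-chain ester: C4 is its carbonyl carbon, C9 and C8 are neighbouring methylene carbons, and C3, no longer a stereocentre, shares an (E) double bond with C2. A card (the numbers of one class's reactions, counted together) of this reaction's class rests on 42 reactions that we have computed ourselves; each is, as drawn, a Claisen-type [3,3]-sigmatropic rearrangement of an allyl vinyl or allyl aryl ether, sulfide or amine; without exception they start from an allyl vinyl ether with a group on its oxygen-bearing allyl carbon and a methoxy or dimethylamino group on its oxygen-bearing vinyl carbon; of each the card counts the path that passes through a boat-shaped saddle point and forms the new stereogenic double bond in the (E) form. All energies here are electronic, at ωB97M-V/def2-TZVP//B3LYP-D3(BJ)/def2-SVP in the gas phase, and a barrier is measured from the minimum at the reactant end of the path. The card's barriers: median 22.8 kcal/mol; eight in ten from 18.3 kcal/mol to 24.9 kcal/mol. For a member left out, the estimate by the others' median lies 2.0 kcal/mol from its calculated barrier on the mean; it comes within two kcal/mol for 60% of the members. This reaction's own estimate, made without it, is 22.8 kcal/mol. This reaction's calculated barrier is 24.6 kcal/mol. This barrier lies inside the span in which eight of ten of the card's barriers lie. The estimate stands 1.8 kcal/mol too low, which is about as large as the 2.0 kcal/mol that the card errs by on the mean. At the saddle point, C9-C8 measures 2.50 Å to 2.76 Å in eight of ten of the card's reactions, 2.61 Å by the card's estimate and 2.60 Å in the calculation; O7-C3 measures 1.86 Å to 1.93 Å in eight of ten of the card's reactions, 1.88 Å by the card's estimate and 1.89 Å in the calculation.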